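Here is the step we take apart today: `C[CH:3]=[N+:7]=[N-:4].C[C:1](Oc1ccccc1)=[CH2:9]>>C[C@@H:3]1[N:7]=[N:4][CH2:9][C@@:1]1(C)Oc1ccccc1`. The forecaster thought of two things that should set the barrier: the match of the frontier orbitals and the cost of bringing C3 onto a carbon that carries a methyl group and a phenoxy group. As drawn, from left to right, this step is a 1,3-dipolar cycloaddition of a diazo compound to an alkene. Partner A is `C[CH:3]=[N+:7]=[N-:4]`, which bears C3, N4 and N7, and partner B is `[CH2:9]=[C:1](C)Oc1ccccc1`, which bears C1 and C9.

Now read the drawing with me. C3 bears a methyl group and one hydrogen and is doubly bonded to N7, and N7 is doubly bonded to N4. C1 carries a methyl group and the phenoxy group and is doubly bonded to the methylene carbon C9. What has to change? C3-C1 forms, N4-C9 forms, C3-N7 drops to a single bond and C1-C9 drops to a single bond. The product holds a five-membered ring.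

What would you make of that pairing of the ends if you had only these structures? The forecaster reasoned that partner B should be nucleophilic at C9 and electron-poor at C1. It thought that C3 should be nucleophilic and that N4 should be the electrophilic end. It concluded that the pairing drawn here would be the mismatched one, with neither donor-acceptor interaction strong, but it misread the pairing: by those polarities, C3 with C1 and N4 with C9 is the matched one. It expected the supposed mismatch and the substituents on C1 to push the barrier up. It also expected that one shared event for both bonds and the small size of the partners should keep the barrier within bounds.

And how would the two new bonds compare? The forecaster argued that N4-C9 would be the shorter of the two at the transition state because pushing N4 onto C9 would shift electron density toward C1, where the oxygen could carry it; here the forecaster mistook the role of that oxygen, which is a π donor and pushes density toward C9. It reasoned that the methyl group on C3 and the substituents on C1 would keep the C3-C1 distance long. The forecaster concluded that the transition state would be central, since both bonds would still stand distant from their final lengths.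

Now to the calculation. The saddle point carries a single imaginary frequency of 454i cm-1, and the path has a single stage. Which motion carries the system across it? C3-C1 makes up 58% of the stretching of the two forming bonds in the imaginary mode, and N4-C9 makes up 42% of the stretching of the two forming bonds in the imaginary mode.

Look at the carbon-carbon contact: the optimised structure has a C3-C1 distance of 2.24 Å at the transition state. The forecast of 2.45 Å for C3-C1 proved 0.21 Å too long. And the contact between nitrogen and carbon? At the saddle point you find an N4-C9 distance of 2.24 Å. The forecast of 2.10 Å for N4-C9 proved 0.14 Å too short, which counts as a hit. For scale, the ring at the end of the path has a C3-C1 distance of 1.55 Å at the product end of the path and an N4-C9 distance of 1.48 Å.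

How far have the bonds come at the saddle point? To answer that, note that charges are IAO charges and bond orders are Wiberg bond orders in the IAO basis, at B3LYP-D3(BJ)/def2-SVP. The two new bonds stand at a bond order of 0.35 for C3-C1 at the transition state and a bond order of 0.33 for N4-C9. The bonds already present in the partners stand at a bond order of 1.27 for C3-N7, a bond order of 1.53 for C1-C9 and a bond order of 2.27 for N7-N4. The two forming bonds have made 35% of their change in bond order on average, and C3-C1 and N4-C9 are about equally far along at the transition state. The blind forecast that the transition state would be central does not hold: the saddle point is early.

Next come the energies, and here the level is ωB97M-V/def2-TZVP//B3LYP-D3(BJ)/def2-SVP in the gas phase, energies are told in electronic energy and a barrier is measured from the complex of the two partners, save where something else is named. What does each partner pay to reach its shape at the saddle point? The electronic distortion energy of partner B at B3LYP-D3(BJ)/def2-SVP in the gas phase, 12.6 kcal/mol, is smaller than that of partner A, 19.5 kcal/mol. Against that stands an electronic interaction energy of -16.7 kcal/mol between the two distorted partners at the transition state at B3LYP-D3(BJ)/def2-SVP in the gas phase. The 19.5 kcal/mol of electronic energy to distort partner A, the 12.6 kcal/mol of electronic energy to distort partner B and the electronic interaction energy of -16.7 kcal/mol between them add up to the barrier of 15.4 kcal/mol in electronic energy above the separated molecules at B3LYP-D3(BJ)/def2-SVP in the gas phase. The other starting point brings a 19.4 kcal/mol barrier at B3LYP-D3(BJ)/def2-SVP in the gas phase, in electronic energy, above the complex of the two partners. The depth of the complex is no sharp number here: in a double-zeta basis close partners borrow each other's basis functions, and that lowers both the complex and the transition state by a few kcal/mol against the separated molecules. Among the orbitals of the isolated partners, the gap from the HOMO of partner B to the LUMO of partner A at B3LYP-D3(BJ)/def2-SVP, 5.1 eV, is smaller than the gap from the HOMO of partner A to the LUMO of partner B at B3LYP-D3(BJ)/def2-SVP, 5.4 eV. Now the medium: the barrier, counted from the separated molecules, moves by 0.9 kcal/mol on the way from the gas phase into a conductor-like polarizable continuum model of acetonitrile, at B3LYP-D3(BJ)/def2-SVP, in electronic energy: the two values count as about the same.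

And the step as a whole? Between its two ends the calculation places a -33.0 kcal/mol reaction energy at ωB97M-V/def2-TZVP//B3LYP-D3(BJ)/def2-SVP in the gas phase, in electronic energy, between the minima at the two ends of the path.

How high is the barrier itself? For this step you get a 21.4 kcal/mol barrier at ωB97M-V/def2-TZVP//B3LYP-D3(BJ)/def2-SVP in the gas phase, in electronic energy, above the complex of the two partners. The blind forecast of 24.0 kcal/mol for the barrier in electronic energy above the complex of the two partners at ωB97M-V/def2-TZVP//B3LYP-D3(BJ)/def2-SVP in the gas phase proved 2.6 kcal/mol too high.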